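A: The moving part is a carbonyl carbon bonded to a ring nitrogen that also holds two ring carbons. Take `[O:1]=[C:3]([c:4]1cc2c([nH]1)ccc(c2)OC)[N:2]1[CH2:6]C(N(Cc2ccccc2)[C@H]([CH2:5]1)N1c2c(CC1)cccc2)=O`, case A, where that axis is C3-N2. Then take `[CH2:11]1[N:7]([C:10]([C@@H:8](Cl)C)=[O:12])[CH2:9]CC2(SCC(N2Cc2ccc(o2)-c2ccccc2)=O)C1`, case B, where the axis is C10-N7.

B: Behind both energies and geometries stands the neural network potential OrbMol v2. Before any energy, let us read the drawings.

A: In case A, C3 holds O1 and C4, and C4 belongs to an indole carrying a methoxy group. N2 sits in a piperazinone ring between the methylene carbons C5 and C6.

B: In case B, C10 holds O12 and C8, and C8 bears a chlorine and a methyl group. N7 sits in a piperidine ring between the methylene carbons C9 and C11.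

A: Alike, then, at the axis: a carbonyl on one end, and a ring nitrogen flanked by methylene groups on the other. What differs is the carbonyl's partner, an aromatic ring carbon in case A and a saturated carbon in case B. The rings differ too. C6 leads to a lactam carbonyl and C5 to a carbon bearing an indoline nitrogen, while C9 and C11 each lead through a methylene to a spiro carbon shared with a thiazolidinone ring.

B: In each the step is a turn around the bond from carbon to nitrogen in a tertiary amide. Walk me through the first motion.

A: The side of O1 of case A is held by C5 before the turn and by C6 after the turn. At the transition state C3-N2 of case A comes to 1.44 Å; it is 1.37 Å before the turn and 1.37 Å after the turn. A turn about C4-C3 of case A comes with the motion. What does that climb cost?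

B: Barriers start from the starting minimum, in gas-phase electronic energy. The path crosses a saddle point 11.8 kcal/mol above the start for case A. Each barrier comes from one starting conformer only. Now the other drawing.

A: The end of case A lies 1.5 kcal/mol above the start. Before the turn C9 of case B stands on the side of O12, and after the turn C11 does. At the transition state C10-N7 of case B comes to 1.43 Å; it is 1.36 Å before the turn and 1.36 Å after the turn. The group joined through C8-C10 of case B turns as well. What is the cost there?

B: The calculation returns a barrier of 17.6 kcal/mol for case B. The step of case B ends 2.6 kcal/mol above its start.

A: OrbMol v2 mimics ωB97M-V/def2-TZVPD. Every bond stays in place from start to end in both paths.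

B: A single way over the top was found for each molecule, and others may exist. Which climb is the taller?

A: From case A to case B the barrier goes up by 5.8 kcal/mol. Keep both drawings in view, though: an indole sits on C3, a chlorine-bearing carbon sits on C10, and the rings behind each nitrogen share little.

B: These are different molecules, so a gap in barrier need not come from the axis alone.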